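Look at `CO[C@H](O)C(C)(C)C#N` and ask what a forecaster would think first, with nothing but the drawing to go on. The forecaster thought of a fragmentation in which everything would happen inside one small cycle. Read the labelled reaction with me: `C[O:2][C@H:7](O)[C:5](C)(C)[C:1]#N>>C[C:5](C)=[CH:7]O.C[O:2][C:1]#N`. The methoxy oxygen O2 sits on C7, next to the hydroxyl group. C7 is joined to the quaternary carbon C5, which carries two methyl groups and the cyano carbon C1. In the products, `C[C:5](C)=[CH:7]O` and `C[O:2][C:1]#N`, O2 has moved. The O2-C1 bond forms, the C5-C1 bond breaks, the C7-O2 bond breaks, and C5-C7 rises to a double bond. The reacting atoms O2, C7, C5 and C1 form a ring of four atoms at the transition state.

How did the reasoning go on from there? The forecaster argued that a ring this small would align its orbitals poorly. It reasoned that the oxygen lone pair would have to reach C1 while O2 was still partly held by C7, so the overlap in the new bond should be weak. The forecaster judged that two sigma bonds would be paid for with one new sigma bond and one pi bond, so the barrier should be very high. The forecaster concluded that the transition state would look like the products, that is, late. It expected the carbon-carbon bond to the cyano group to be strongly stretched there, and it expected the new bond from oxygen to be closing but still long.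

Now to the calculation, and geometry comes before energy. Where does O2 stand relative to the cyano carbon? The optimised saddle point has an O2-C1 distance of 1.54 Å at the transition state, and the forecast of 1.95 Å for O2-C1 was 0.41 Å too long. What about the bond that must let the cyano group go? It starts from a C5-C1 distance of 1.47 Å at the reactant end of the path, and the saddle point shows a C5-C1 distance of 1.59 Å at the transition state. The forecast of 2.10 Å for C5-C1 was 0.51 Å too long. The third bond of the ring, from C7 to the methoxy oxygen, goes from a C7-O2 distance of 1.39 Å at the reactant end of the path to a C7-O2 distance of 1.97 Å at the transition state.

Lengths are one way to follow a bond; bond orders are another. A word on definitions before you use them: the charges are IAO charges and the bond orders are of Wiberg's kind, in the IAO basis, at B3LYP-D3(BJ)/def2-SVP. How far has each bond come? In the computed bond orders, O2-C1 has made 57% of its change in bond order at the transition state, while C7-O2 has made 63% of its change in bond order. For the carbon-carbon bond, C5-C1 has made 21% of its change in bond order, and along the path C5-C1 lags behind C7-O2. You can ask the same of the vibration that carries the molecule over the top, with a single imaginary frequency of 424i cm-1: C7-O2 makes up 49% of the stretching of the three forming and breaking bonds in the imaginary mode, and C5-C1 makes up 11% of the stretching of the three forming and breaking bonds in the imaginary mode. Put the three bonds on one scale and on average the three forming and breaking bonds stand at 47% of their change in bond order at the transition state. On the position of the saddle point along the path, the blind forecast that the transition state would be late does not hold: this is a central transition state.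

That leaves the height of the climb. You need the convention once: the level is ωB97M-V/def2-TZVP//B3LYP-D3(BJ)/def2-SVP in the gas phase and the energies are given in electronic energy, unless something else is named; a barrier is counted from the minimum at the reactant end of the path. Between the two ends, the calculation finds a reaction energy in electronic energy between the minima at the two ends of the path at ωB97M-V/def2-TZVP//B3LYP-D3(BJ)/def2-SVP in the gas phase that comes to 32.3 kcal/mol. How high is the saddle point, then? Two other functionals can be heard beforehand: one gives a barrier of 68.4 kcal/mol in electronic energy above the minimum at the reactant end of the path at B3LYP-D3(BJ)/def2-SVP in the gas phase, another a barrier of 77.4 kcal/mol in electronic energy above the minimum at the reactant end of the path at M06-2X/def2-TZVP//B3LYP-D3(BJ)/def2-SVP in the gas phase. The reference method yields a barrier of 74.7 kcal/mol in electronic energy above the minimum at the reactant end of the path at ωB97M-V/def2-TZVP//B3LYP-D3(BJ)/def2-SVP in the gas phase. The blind forecast of 62.0 kcal/mol for the barrier in electronic energy above the minimum at the reactant end of the path at ωB97M-V/def2-TZVP//B3LYP-D3(BJ)/def2-SVP in the gas phase was 12.7 kcal/mol too low.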